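Start with what sits on and next to the reacting atoms in `[CH:9]#[N+:1][CH2-:7].CC(=O)N[C:5](C)=[CH2:8]>>CC(=O)N[C@@:5]1(C)[CH:9]=[N:1][CH2:7][CH2:8]1`. The step drawn here, read from left to right, is a 1,3-dipolar cycloaddition of a nitrile ylide to an alkene. What do you see on the left? The nitrile ylide is a chain of three heavy atoms: C9, N1 and C7. C9 carries one hydrogen and is triply bonded to N1. N1 carries the formal positive charge and has no substituent beyond its two neighbours in the chain. C7 is a methylene end with the formal negative charge, singly bonded to N1. Hydrogen is therefore the one kind of substituent on this chain.

And the alkene? Its double bond joins C5 to C8. C8 is a bare methylene end with two hydrogens. C5 carries two groups: a methyl group and an acetamido group, attached through a nitrogen that bears one hydrogen and an acetyl group. Both substituents of the double bond stand on one carbon, and the other carbon has none.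

Which bonds have to change? Each end of the ylide is joined to one carbon of the alkene. C9 meets the substituted carbon: C9-C5 forms. C7 meets the methylene end: C7-C8 forms. Two bonds form in this step, and none breaks. C5-C8 drops to a single bond. The triple bond of the ylide is drawn as a double bond on the right, and the two formal charges are gone.

What is new in the product? A five-membered ring now runs through C5, C9, N1, C7 and C8, with one double bond in it, between C9 and N1. C9 keeps its hydrogen, and C7 and C8 are ring methylene groups. C5 has no hydrogen: it bears the methyl group, the acetamido nitrogen and two ring carbons, and it is drawn with one defined configuration.

B3LYP-D3(BJ)/def2-SVP for energies, geometries and harmonic frequencies alike, ideal gases at 298.15 K and 1 atm each; in this class two molecules meet at the saddle point, and barriers count from the separated molecules. From electronic to Gibbs free energy a barrier adds three changes: zero-point energy, thermal enthalpy, and entropy times minus the temperature. 6.9 kcal/mol in electronic energy, 21.1 kcal/mol in free energy: a correction of +14.2 kcal/mol. The entropy term alone comes to +13.4 kcal/mol: at the saddle point two molecules move as one unit, and free motion has turned into vibration. In the 104 reactions counted for this class the median correction is +13.2 kcal/mol, four in five from +12.6 kcal/mol to +13.8 kcal/mol; here it lies over that range. Adding 13.2 kcal/mol to the electronic barrier of each of these reactions gave the one in free energy to within 0.6 kcal/mol in at least four cases in five: the margin to keep. Here: 6.9 kcal/mol plus 13.2 kcal/mol makes 20.1 kcal/mol, against 21.1 kcal/mol computed: 1.0 kcal/mol apart, outside the margin.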